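`C1N[C@@:1]1([CH:6]=[O:2])[CH2:3][OH:7]`

Question: which bonds change in this step, and what barrier does it carry?

The ring of atoms in which the bonds change, at the saddle point, has six members: H7, O7, C3, C1, C6 and O2. The step as drawn is `C1N[C@@:1]1([CH:6]=[O:2])[CH2:3][OH:7]>>C1N/[C:1]1=[CH:6]\[OH:2].[O:7]=[CH2:3]`. A hydrogen-oxygen bond forms, a carbon-carbon bond breaks, a hydrogen-oxygen bond breaks, a carbon-carbon single bond becomes a double bond, a carbon-oxygen single bond becomes a double bond and a carbon-oxygen double bond becomes a single bond: this pattern the step shares with the other members of its class, steps that start from one molecule, all from two public data sets, all recomputed at one level. The class takes in which changing bonds share an atom and leaves out all else in a structure; in size the members go up to 10 non-hydrogen atoms.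

The reactant `[O:2]=[CH:6][C@:1]1([CH2:3][OH:7])CN1` is an aziridine, a three-membered ring of one nitrogen and two carbons. Its ring carbon C1 bears two groups: a formyl group, in which C6 carries one hydrogen and a double bond to O2, and a hydroxymethyl group, in which C3 carries two hydrogens and the hydroxyl O7-H7. The other ring carbon is a methylene, and the nitrogen carries one hydrogen. The O7-H7 bond breaks and the O2-H7 bond forms, so H7 passes from the hydroxyl oxygen to the formyl oxygen. The C3-C1 bond breaks. O7-C3 rises to a double bond, C1-C6 rises to a double bond, and C6-O2 drops to a single bond. The enol `[OH:2]/[CH:6]=[C:1]1/CN1` has a hydroxyl group on C6 and an exocyclic double bond at the ring carbon C1, and the second product, formaldehyde `[CH2:3]=[O:7]`, holds C3 and O7.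

Measured from the minimum at the reactant end of the path, the two barriers share one level, B3LYP-D3(BJ)/def2-SVP in the gas phase, which also gave geometries and harmonic frequencies; in this class one molecule passes through the saddle point. No vibration is ever at rest; what all of them keep at absolute zero is the zero-point energy, and its change enters the barrier. This step's barrier goes from 47.5 kcal/mol in electronic energy to 43.2 kcal/mol with zero-point energy: by -4.3 kcal/mol. In the 31 steps counted for this class the median correction is -3.7 kcal/mol, four in five from -4.4 kcal/mol to -2.2 kcal/mol; this step's correction lies inside that range. With only the electronic barrier of a further step in hand: take off 3.7 kcal/mol, keep 1.5 kcal/mol as margin; at least four of five counted steps lay inside. What the median correction gives here, 43.8 kcal/mol, misses the computed 43.2 kcal/mol by 0.6 kcal/mol: inside the margin.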